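Which bonds change in the step `O=[C:5]1[CH2:4][C@:6](c2ccccc2)(c2cccnc2)[O:8]1>>O=[C:5]=[O:8].c1ccc([C:6](c2cccnc2)=[CH2:4])cc1`, and how high is its barrier?

The bonds that have to break are C4-C5 and C6-O8, and no bond forms between atoms that are unbonded in the reactant. As drawn, from left to right, this step is a loss of carbon dioxide from a beta-lactone ([2+2] cycloreversion to an alkene).

The reactant `O=[C:5]1[CH2:4][C@:6](c2ccccc2)(c2cccnc2)[O:8]1` holds a four-membered ring made of C5, C4, C6 and O8. C5 is the carbonyl carbon of that ring: it carries a double bond to an oxygen outside the ring and single bonds to C4 and O8. C4 is a methylene carbon with two hydrogens, bonded to C5 and C6. O8 links C5 to C6. C6 carries no hydrogen. Its four bonds go to O8, C4, a phenyl group and a pyridine ring, and the pyridine ring is attached through a carbon two bonds away from the ring nitrogen. These four substituents are all different, and C6 is a stereocentre, drawn with a defined configuration. The reactant is neutral, with no formal charge on any atom. Neither the phenyl group nor the pyridine ring has a bond on the list of changes.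

Breaking C4-C5 and C6-O8 opens the ring and gives two molecules. In `O=[C:5]=[O:8]`, O8-C5 rises to a double bond, so C5 now bears two double bonds to oxygen. In `[CH2:4]=[C:6](c1ccccc1)c1cccnc1`, C4-C6 rises to a double bond: C4 is a methylene end, and C6 bears the phenyl group and the pyridine ring.

Counted from the reactant at its lowest located minimum: electronic energies, gas phase, geometries from B3LYP-D3(BJ)/def2-SVP throughout. -1.5 kcal/mol: by so much this step's barrier moves from B3LYP/def2-SVP, 29.0 kcal/mol, to B3LYP-D3(BJ)/def2-SVP, 27.5 kcal/mol. The 167 steps of its class computed alike show -0.8 kcal/mol in the median for that change, eight of ten between -1.3 kcal/mol and -0.5 kcal/mol: this step lies under the lower end of that span. For a next step of this class computed alike: add the class's median to the barrier at B3LYP/def2-SVP and allow for 0.5 kcal/mol: in eight of ten or more of these steps the sum lay that near the barrier at B3LYP-D3(BJ)/def2-SVP. For this step the sum is 28.2 kcal/mol and the barrier at B3LYP-D3(BJ)/def2-SVP 27.5 kcal/mol: 0.7 kcal/mol apart, outside the allowance; taken as it is, the barrier at B3LYP/def2-SVP misses that at B3LYP-D3(BJ)/def2-SVP by 1.5 kcal/mol; this step is one of the 167 steps counted.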